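What has to be known first is what stands in the drawing: `C[C:5]#[N+:2][S-:9].c1coc([C:6]2=[CH:3]CCC2)n1>>C[C:5]1=[N:2][S:9][C@:6]2(c3ncco3)CCC[C@H:3]12`. C5 bears a methyl group and is bonded to N2, and N2 to S9. C6 sits in the five-membered carbon ring and bears the oxazole ring, while C3, its partner in the double bond, bears one hydrogen. Two bonds form, C5-C3 and S9-C6, while C3-C6 drops to a single bond and C5-N2 drops from a triple to a double bond. A new five-membered ring closes through C5, N2, S9, C6 and C3.

The step drawn here, read from left to right, is a 1,3-dipolar cycloaddition of a nitrile sulfide to an alkene.

What can be said of the barrier from the structures alone? The forecaster reasoned that the small frontier-orbital gap of this high-energy dipole toward alkenes would keep the intrinsic barrier low. It reasoned that the trisubstituted alkene and the ring fusion would work against this. It expected a barrier somewhat above that of a terminal alkene. And the far end of the path? The forecaster reasoned that a weak alkene pi bond and a very weak sulfur-nitrogen pi interaction would be traded for two new sigma bonds. It expected the quaternary centre and the fused bicycle to absorb only part of that gain.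

Which number, then, is meant by the barrier? The level is ωB97M-V/def2-TZVP//B3LYP-D3(BJ)/def2-SVP in the gas phase and the energies are given in electronic energy, unless something else is named; a barrier is counted from the separated molecules. On that footing the calculation gives a barrier of 8.6 kcal/mol in electronic energy above the separated molecules at ωB97M-V/def2-TZVP//B3LYP-D3(BJ)/def2-SVP in the gas phase. The blind forecast of 11.0 kcal/mol for the barrier in electronic energy above the separated molecules at ωB97M-V/def2-TZVP//B3LYP-D3(BJ)/def2-SVP in the gas phase lies 2.4 kcal/mol over the calculated value.

What does zero-point energy change? The climb comes to a barrier of 9.6 kcal/mol in electronic energy with zero-point energy above the separated molecules at ωB97M-V/def2-TZVP//B3LYP-D3(BJ)/def2-SVP in the gas phase. And enthalpy? Here the saddle point stands at a barrier of 9.1 kcal/mol in enthalpy above the separated molecules at ωB97M-V/def2-TZVP//B3LYP-D3(BJ)/def2-SVP in the gas phase. Free energy comes next, with a barrier of 21.6 kcal/mol in free energy (harmonic, 1 atm) above the separated molecules at ωB97M-V/def2-TZVP//B3LYP-D3(BJ)/def2-SVP in the gas phase. The treatment of the low modes brings a barrier of 22.3 kcal/mol in free energy (low modes after Grimme, 1 atm) above the separated molecules at ωB97M-V/def2-TZVP//B3LYP-D3(BJ)/def2-SVP in the gas phase.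

What reference stands behind such a figure? The standard state of a free energy for a dissolved species is the reference concentration at which that species is counted. Changing that reference gives a barrier of 19.7 kcal/mol in free energy (harmonic, 1 M) above the separated molecules at ωB97M-V/def2-TZVP//B3LYP-D3(BJ)/def2-SVP in the gas phase. The same change with the low modes treated gives a barrier of 20.4 kcal/mol in free energy (low modes after Grimme, 1 M) above the separated molecules at ωB97M-V/def2-TZVP//B3LYP-D3(BJ)/def2-SVP in the gas phase.

Does the method matter on the same geometries? The barrier in electronic energy above the separated molecules in the gas phase, always with the saddle point and the minima on both sides as optimised at B3LYP-D3(BJ)/def2-SVP, comes to 2.8 kcal/mol at B3LYP-D3(BJ)/def2-SVP, 8.5 kcal/mol at M06-2X/6-31G(d), 2.5 kcal/mol at PBE0-D3(BJ)/def2-SVP, 9.1 kcal/mol at ωB97X-D/6-311+G(d,p) and 8.6 kcal/mol at ωB97M-V/def2-TZVP. Against the geometry's own level, in electronic energy in the gas phase, the change from B3LYP-D3(BJ)/def2-SVP to PBE0-D3(BJ)/def2-SVP//B3LYP-D3(BJ)/def2-SVP moves the barrier, counted from the separated molecules, by 0.3 kcal/mol, which counts as about the same. In the same way, in electronic energy in the gas phase, the change from B3LYP-D3(BJ)/def2-SVP to M06-2X/6-31G(d)//B3LYP-D3(BJ)/def2-SVP raises the barrier, counted from the separated molecules, by 5.7 kcal/mol. Likewise, in electronic energy in the gas phase, the change from B3LYP-D3(BJ)/def2-SVP to ωB97X-D/6-311+G(d,p)//B3LYP-D3(BJ)/def2-SVP raises the barrier, counted from the separated molecules, by 6.3 kcal/mol.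

What of a surrounding medium? Going from the gas phase to a conductor-like polarizable continuum model of toluene at B3LYP-D3(BJ)/def2-SVP, in electronic energy, raises the barrier, counted from the separated molecules, by 1.7 kcal/mol, and going from the gas phase to the SMD (solvation model based on density) continuum model of toluene at B3LYP-D3(BJ)/def2-SVP, in electronic energy, raises the barrier, counted from the separated molecules, by 3.5 kcal/mol. For the second solvent, going from the gas phase to a conductor-like polarizable continuum model of acetonitrile at B3LYP-D3(BJ)/def2-SVP, in electronic energy, raises the barrier, counted from the separated molecules, by 3.2 kcal/mol, and going from the gas phase to the SMD (solvation model based on density) continuum model of acetonitrile at B3LYP-D3(BJ)/def2-SVP, in electronic energy, raises the barrier, counted from the separated molecules, by 4.2 kcal/mol.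

Where does the step lead? The step shows a reaction energy of -30.0 kcal/mol in electronic energy between the minima at the two ends of the path at B3LYP-D3(BJ)/def2-SVP in the gas phase. It also shows a reaction energy of -40.5 kcal/mol in electronic energy between the minima at the two ends of the path at ωB97M-V/def2-TZVP//B3LYP-D3(BJ)/def2-SVP in the gas phase. The step has a reaction energy of -48.5 kcal/mol in electronic energy between the separate, relaxed molecules of the two sides at ωB97M-V/def2-TZVP//B3LYP-D3(BJ)/def2-SVP in the gas phase. The blind forecast of -45.0 kcal/mol for the reaction energy in electronic energy between the separate, relaxed molecules of the two sides at ωB97M-V/def2-TZVP//B3LYP-D3(BJ)/def2-SVP in the gas phase lies 3.5 kcal/mol over the calculated value.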